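A: The forecaster saw the structures and the list of changing bonds, and it saw no number of the calculation. The step as drawn is `CCC[C@@H]1C[C@H:6]2[CH:4]=[N:7][C@@H:5]1[N:1]=[N:9]2>>CCC[C@@H]1C[CH:6]=[CH:4][N:7]=[CH:5]1.[N:9]#[N:1]`.

B: What can be read off that drawing?

A: A six-membered ring contains the propyl-bearing carbon, a methylene, C6, the imine pair C4 and N7, and C5. An azo bridge of N9 and N1 spans C6 and C5. C6-N9 breaks, N1-C5 breaks, and the bridge leaves as dinitrogen. In the ring C6-C4 rises to a double bond, C5-N7 rises to a double bond, and N7-C4 drops to a single bond, while in the bridge N9-N1 rises to a triple bond.

The step drawn here, read from left to right, is a retro-Diels-Alder loss of dinitrogen from the bicyclic adduct of an azine and an alkene.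

B: What did the forecaster make of the height of the climb?

A: The forecaster reasoned that two bonds stretching at once would cost energy. It thought that the azo nitrogens would also have to rehybridize. It expected allylic stabilization at C6 and growing conjugation in the ring to lower the barrier somewhat. The forecaster concluded on a single figure for the barrier.

B: And the two breaking bonds, would they stretch alike?

A: The forecaster reasoned that partial radical character at C6 would be allylic to the imine double bond. It thought that the lone pair on N7 would help C5 only weakly. So C6-N9 should be clearly longer than N1-C5 at the saddle point. It guessed a length for each bond.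

B: What look did it give the saddle point as a whole?

A: The forecaster reasoned that the step would run strongly downhill yet the bonds would have to stretch a good way before the dinitrogen could depart. It expected a central transition state.

B: Then to the calculation. How high is the climb?

A: Unless something else is named, an energy here is an electronic energy at ωB97M-V/def2-TZVP on geometries from B3LYP-D3(BJ)/def2-SVP in the gas phase, and a barrier is counted from the reactant at its lowest located minimum. The whole step carries a -32.9 kcal/mol reaction energy in electronic energy between the separate, relaxed molecules of the two sides at ωB97M-V/def2-TZVP//B3LYP-D3(BJ)/def2-SVP in the gas phase. On the geometries optimised at B3LYP-D3(BJ)/def2-SVP, the saddle point's and those of the minima on both sides, the barrier in electronic energy above the reactant at its lowest located minimum in the gas phase comes to 7.7 kcal/mol at B3LYP-D3(BJ)/def2-SVP, 10.7 kcal/mol at M06-2X/6-31G(d), 11.4 kcal/mol at PBE0-D3(BJ)/def2-SVP, 11.7 kcal/mol at ωB97X-D/6-311+G(d,p) and 11.2 kcal/mol at ωB97M-V/def2-TZVP. The blind forecast of 34.0 kcal/mol for the barrier in electronic energy above the reactant at its lowest located minimum at ωB97M-V/def2-TZVP//B3LYP-D3(BJ)/def2-SVP in the gas phase came out 22.8 kcal/mol too high.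

B: What does the optimised geometry say about the breaking bonds?

A: The optimised structure has a single imaginary frequency of 512i cm-1. Of the stretching of the two breaking bonds in the imaginary mode, C6-N9 makes up 55%. The computed stretch runs from C6-N9 at 1.51 Å at the reactant end of the path to C6-N9 at 1.87 Å at the transition state. The forecast of 2.15 Å for C6-N9 came out 0.28 Å too long. Its counterpart on the other side of the bridge runs from N1-C5 at 1.51 Å at the reactant end of the path to N1-C5 at 1.79 Å at the transition state. The forecast of 1.85 Å for N1-C5 came out 0.06 Å too long, which counts as a hit.

B: Set the two side by side.

A: C6-N9 at the transition state, 1.87 Å, is longer than N1-C5, 1.79 Å.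

B: Can the look of the saddle point be read from the bonding?

A: By bond order is meant the Wiberg bond order in the IAO basis, by charge the IAO charge, at B3LYP-D3(BJ)/def2-SVP. The pair that breaks shows a C6-N9 bond order of 0.55 at the transition state and an N1-C5 bond order of 0.59. The azo bridge carries an N9-N1 bond order of 2.34. In the ring stand a C6-C4 bond order of 1.26, a C5-N7 bond order of 1.27 and an N7-C4 bond order of 1.57.

B: And how does the path run?

A: Along the path the bonds change in one stage. At the transition state, C6-N9 and N1-C5 are about equally far along, with a synchronicity of 0.94 at the transition state. C6-N9 has made 41% of its change in bond order at the transition state, and N1-C5 has made 37% of its change in bond order. On average the two breaking bonds stand at 39% of their change in bond order. The blind forecast that the transition state would be central does not hold: the saddle point is early.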